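Start with the bonds to be made and broken, and read them off the drawing: `N#CC[C:6]([CH:2]=[CH2:4])=[N+:3]=[N-:9]>>N#CC[C:6]1=[CH:2][CH2:4][N:9]=[N:3]1`. The step drawn here, read from left to right, is a 1,5-electrocyclisation of a vinyldiazo compound to a 3H-pyrazole. One bond has to be made, C4-N9, and none has to be broken outright. On the left stands an open-chain diazo compound. Its C6 carries three things: the diazo group, with N3 bonded to C6 and N9 at the far end; a vinyl group, with C2 as the inner carbon and C4 as the terminal methylene; and a cyanomethyl group. N3 bears a formal plus charge and N9 a formal minus charge. On the right stands a neutral five-membered ring of C6, C2, C4, N9 and N3, with a double bond between N9 and N3 and the cyanomethyl group on C6. C4-C2 and C6-N3 each drop to a single bond, and C2-C6 rises to a double bond. C4 keeps its two hydrogens and becomes the ring methylene, bonded to N9. By reaction energy is meant the difference between the reactant and the product, each at its lowest located minimum; electronic energies in the gas phase are used throughout; the geometries come from B3LYP-D3(BJ)/def2-SVP and stay the same at both levels. At M06-2X/def2-TZVP this step's reaction energy is -13.5 kcal/mol; at ωB97M-V/def2-TZVP it is -17.3 kcal/mol: the reaction energy shifts by -3.8 kcal/mol. Among the 97 steps counted for this class, the shift has its median at -3.8 kcal/mol; -4.5 kcal/mol to -3.5 kcal/mol holds eight of ten; among those counted, this step lies inside that span. For a further step in this class, the class's rule gives its reaction energy at ωB97M-V/def2-TZVP as the one at M06-2X/def2-TZVP less 3.8 kcal/mol; the margin is 0.7 kcal/mol, that span's farthest reach from its median; that margin is on the change of level alone. On this step -13.5 kcal/mol less 3.8 kcal/mol gives -17.3 kcal/mol, which is the value computed at ωB97M-V/def2-TZVP to the tenth.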